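Here is the step on the board today: `C[C@@H:5](C1CC1)[CH2:6][O:7][CH:2]=[O:1]>>C[C:5](C1CC1)=[CH2:6].[O:7]=[CH:2][OH:1]`. As drawn, from left to right, this step is an ester pyrolysis (syn elimination of an acid from a carboxylic or carbonic ester).

What would strike you on seeing only these structures? The forecaster pictured one cyclic motion: O1 would take H5 from C5 while C6-O7 would open. Now read the drawing with me, atom by atom. C5 carries a methyl group, a cyclopropyl ring, H5 and C6. C6 is a methylene bound to O7, and O7 belongs to the formate group along with C2 and O1. On the right of the arrow, H5-O1 forms, while H5-C5 and C6-O7 break. C5-C6 rises to a double bond, O7-C2 rises to a double bond, and C2-O1 drops to a single bond. All of that can be read off the two sides of the arrow with no computer at hand.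

Where should the hydrogen stand at the saddle point? The forecaster expected H5 to sit somewhat closer to O1 than to C5. What should the whole transition state look like? The forecaster judged the bond changes to be about midway; it concluded that the transition state would be central.

How high should the climb be? Two thoughts went into that estimate. The forecaster reasoned that the new double bond at C5-C6 would gain some stabilisation from alkyl substitution and from conjugation with the cyclopropyl ring. The forecaster assumed that O1 would be only moderately basic with no alkyl group on C2. The forecaster concluded that the barrier would sit a little below the value for an unsubstituted case.

Now put the forecast aside and open the calculation, beginning with the distances. Take the hydrogen. On carbon it begins with H5-C5 at 1.10 Å at the reactant end of the path. In the optimised saddle point you read H5-C5 at 1.28 Å at the transition state. The forecast of 1.35 Å for H5-C5 came out 0.07 Å too long, which counts as a hit.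

What about the oxygen side? The computed path ends with H5-O1 at 0.99 Å at the product end of the path. Back at the saddle point, the structure has H5-O1 at 1.36 Å at the transition state. The forecast of 1.25 Å for H5-O1 came out 0.11 Å too short. The guess that H5 would sit closer to O1 than to C5 does not hold: at the saddle point it is closer to C5.

And the carbon-oxygen bond at C6? It goes from C6-O7 at 1.44 Å at the reactant end of the path to C6-O7 at 2.04 Å at the transition state. The reacting atoms form a ring of six atoms at this point of the path. Inside that ring you find an angle H5-C5-C6-O7 of 6° at the transition state.

Distances alone leave you guessing at how much bonding remains, so turn to bond orders. By bond order is meant the Wiberg bond order in the IAO basis, by charge the IAO charge, at B3LYP-D3(BJ)/def2-SVP. The bonds that form or break show H5-O1 with a bond order of 0.33 at the transition state, H5-C5 with a bond order of 0.48 and C6-O7 with a bond order of 0.35. The bond order of C6-O7 at the transition state, 0.35, is smaller than that of H5-C5, 0.48. Around the ring you also meet C5-C6 with a bond order of 1.33 at the transition state, O7-C2 with a bond order of 1.50 and C2-O1 with a bond order of 1.45.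

How far has each bond come? Take them one at a time: H5-O1 has covered 42% of the way to its product bond order; H5-C5 has covered 50% of the way to its product bond order; C6-O7 has covered 62% of the way to its product bond order. On average the three forming and breaking bonds stand at 51% of their change in bond order, and the calculation adds a synchronicity of 0.90 at the transition state.

So what does the transition state look like? The blind forecast that the transition state would be central holds: this is a central transition state. The path runs in one stage.

What do the atoms carry? Set H5 with a charge of 0.13 e at the reactant end of the path beside H5 with a charge of 0.27 e at the transition state. Then do the same for the oxygen that leaves C6, with O7 with a charge of -0.33 e at the reactant end of the path beside O7 with a charge of -0.46 e at the transition state.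

That leaves the energy, and you need the convention for it. Barriers are counted from the reactant at its lowest located minimum; unless something else is named they are given in free energy (harmonic, 1 atm), in the gas phase, at B3LYP-D3(BJ)/def2-TZVP//B3LYP-D3(BJ)/def2-SVP. Between the two ends of the step you have a reaction energy of -1.8 kcal/mol in free energy (harmonic, 1 atm) between the separate, relaxed molecules of the two sides at B3LYP-D3(BJ)/def2-TZVP//B3LYP-D3(BJ)/def2-SVP in the gas phase.

And how high is the pass between them? The calculation gives a barrier in free energy (harmonic, 1 atm) above the reactant at its lowest located minimum at B3LYP-D3(BJ)/def2-TZVP//B3LYP-D3(BJ)/def2-SVP in the gas phase that comes to 43.8 kcal/mol. The blind forecast of 47.0 kcal/mol for the barrier in free energy (harmonic, 1 atm) above the reactant at its lowest located minimum at B3LYP-D3(BJ)/def2-TZVP//B3LYP-D3(BJ)/def2-SVP in the gas phase came out 3.2 kcal/mol too high.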